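What the forecaster could see was the drawn reaction, the list of bonds that change, the level and the medium; what it could not see was any number from the calculation. The same drawing is where a reader has to start: `N[CH:8]=[CH2:2].C=[C:9]=[N:1][CH2:7]C(N)=O>>C=[C:9](/[N:1]=[CH:7]\C(N)=O)[CH:8](N)[CH3:2]`. Partner A is `C=[C:9]=[N:1][CH2:7]C(N)=O`, which bears N1, H7, C7 and C9, and partner B is `[CH2:2]=[CH:8]N`, which bears C2 and C8.

In partner A, C9 carries double bonds to N1 and to a methylene carbon, and N1 is joined to C7, which holds H7 and the amide group. In partner B, C8 holds the amino group and a double bond to C2. Two bonds must form, C2-H7 and C8-C9, and one must break, C7-H7. C7-N1 rises to a double bond, while C9-N1 and C8-C2 each drop to a single bond. The reacting atoms close a ring of six atoms at the transition state.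

What can the structures alone leave open? How high the climb is, how stretched the bonds are at the top, and how far each has travelled.

The forecaster reasoned that the amide group beside C7 should make H7 acidic and ease its departure. The forecaster argued that the amino group on C8 should make C2 the nucleophilic end, which would leave the new C8-C9 bond with mismatched polarity. The forecaster judged that the acidity would lower the barrier a little and that the mismatch would raise it a little. For the geometry the forecaster pictured the hydrogen roughly midway between its two carbons but still nearer C7, with a long contact between C8 and C9. The forecaster reasoned that a step releasing energy yet demanding a heavy reorganisation of bonds should have a central transition state.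

Is there one saddle point on this path, or an intermediate to reckon with? The path has a single stage, and its saddle point has a single imaginary frequency of 545i cm-1. Which motions make up that mode? C7-H7 makes up 61% of the stretching of the three forming and breaking bonds in the imaginary mode, C2-H7 makes up 35% of the stretching of the three forming and breaking bonds in the imaginary mode, and C8-C9 makes up 4% of the stretching of the three forming and breaking bonds in the imaginary mode.

How high is the climb to that saddle point? A figure needs its convention fixed beforehand: energies are given in electronic energy at ωB97M-V/def2-TZVP//B3LYP-D3(BJ)/def2-SVP in the gas phase, unless something else is named, and a barrier is counted from the separated molecules. Keeping the structures of the saddle point and of the minima on both sides as B3LYP-D3(BJ)/def2-SVP gave them, the barrier in electronic energy above the separated molecules in the gas phase is 20.0 kcal/mol at B3LYP-D3(BJ)/def2-SVP, 31.1 kcal/mol at M06-2X/def2-TZVP and 33.2 kcal/mol at ωB97M-V/def2-TZVP. The blind forecast of 28.0 kcal/mol for the barrier in electronic energy above the separated molecules at ωB97M-V/def2-TZVP//B3LYP-D3(BJ)/def2-SVP in the gas phase was 5.2 kcal/mol too low.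

A barrier alone leaves open what it is spent on. What does each partner pay to take up its saddle-point shape? The electronic distortion energy of partner B at B3LYP-D3(BJ)/def2-SVP in the gas phase, 10.0 kcal/mol, is smaller than that of partner A, 50.9 kcal/mol. Against this the calculation sets an electronic interaction energy of -40.8 kcal/mol between the two distorted partners at the transition state at B3LYP-D3(BJ)/def2-SVP in the gas phase.

Which way does charge move between the partners? That question needs its definitions: by bond order is meant the Wiberg bond order in the IAO basis, by charge the IAO charge, at B3LYP-D3(BJ)/def2-SVP. For the frontier orbitals, the gap from the HOMO of partner B to the LUMO of partner A at B3LYP-D3(BJ)/def2-SVP, 5.1 eV, is smaller than the gap from the HOMO of partner A to the LUMO of partner B at B3LYP-D3(BJ)/def2-SVP, 7.5 eV. As for the charge itself, partner A has taken up 0.26 e of charge at the transition state.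

Now the lengths. How close have C8 and C9 come? The path has C8-C9 at 1.54 Å at the product end of the path and C8-C9 at 2.66 Å at the transition state. The forecast of 2.15 Å for C8-C9 was 0.51 Å too short.

How far has H7 pulled away from C7? The optimised structures have C7-H7 at 1.10 Å at the reactant end of the path and C7-H7 at 1.55 Å at the transition state. The forecast of 1.32 Å for C7-H7 was 0.23 Å too short. At its destination the calculation places C2-H7 at 1.26 Å, next to C2-H7 at 1.10 Å at the product end of the path. The guess that the hydrogen would still be nearer C7 at the transition state does not hold: it lies nearer C2.

How far has each bond come by the saddle point? Bond orders give one common measure for all of them. C8-C9 has made 15% of its change in bond order at the transition state. For the two bonds to the hydrogen, C7-H7 has made 67% of its change in bond order, and C2-H7 has made 62% of its change in bond order. The three bonds that change their order stand with C7-N1 with a bond order of 1.23, C9-N1 with a bond order of 1.87 and C8-C2 with a bond order of 1.30. The three forming and breaking bonds have made 48% of their change in bond order on average. The blind forecast that the transition state would be central holds: this is a central transition state.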